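Both paths start from the same two molecules, `C/[N+:4]([CH2-:9])=[CH:7]/c1ccc([N+](=O)[O-])cc1` and `FC(F)[C:5]#[CH:1]`. In the first molecule, N4 carries a methyl group and stands between two carbons: the methylene end C9 and C7, which bears the nitrophenyl group. The second molecule is a terminal alkyne, in which C5 bears the difluoromethyl group and C1 bears one hydrogen. Each product is a five-membered ring with one nitrogen atom and one carbon-carbon double bond. On either path two carbon-carbon bonds form, N4-C7 drops from a double to a single bond, and C5-C1, drawn triple in the alkyne, is drawn double in the ring.

The fork lies in the pairing of the carbon ends. The substituted carbon at substituted carbon path, `C/[N+:4]([CH2-:9])=[CH:7]/c1ccc([N+](=O)[O-])cc1.FC(F)[C:5]#[CH:1]>>C[N:4]1[CH2:9][CH:1]=[C:5](C(F)F)[C@H:7]1c1ccc([N+](=O)[O-])cc1`, joins the two substituted carbons: C7-C5 forms and C9-C1 forms. The difluoromethyl group then stands on the ring carbon next to C7. The substituted carbon at unsubstituted carbon path, `C/[N+:4]([CH2-:9])=[CH:7]/c1ccc([N+](=O)[O-])cc1.FC(F)[C:5]#[CH:1]>>C[N:4]1[CH2:9][C:5](C(F)F)=[CH:1][C@H:7]1c1ccc([N+](=O)[O-])cc1`, pairs the ends the other way: C7-C1 forms and C9-C5 forms. Here the difluoromethyl group stands on the ring carbon next to C9.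

How far have the new bonds come at each transition state? How high is each barrier, and does the calculation separate the two paths? What distinguishes the two saddle points?

The bond orders are of Wiberg's kind, in the IAO basis, at B3LYP-D3(BJ)/def2-SVP. For the pairing of C7 with C5, the optimised structure has lengths of 2.58 Å for C7-C5 and 2.38 Å for C9-C1 at the transition state of the substituted carbon at substituted carbon path. In bond order, C7-C5 stands at 15% of its change in bond order, and C9-C1 stands at 22% of its change in bond order. The rival pairing of C7 with C1 has lengths of 2.49 Å for C7-C1 and 2.43 Å for C9-C5 at the transition state of the substituted carbon at unsubstituted carbon path. Here C7-C1 stands at 19% of its change in bond order, and C9-C5 stands at 20% of its change in bond order.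

Now the barriers. The level is ωB97M-V/def2-TZVP//B3LYP-D3(BJ)/def2-SVP in the gas phase, the energies are given in electronic energy and a barrier is counted from the separated molecules, unless something else is named. Set side by side, the barrier in electronic energy above the separated molecules at ωB97M-V/def2-TZVP//B3LYP-D3(BJ)/def2-SVP in the gas phase on the substituted carbon at substituted carbon path, -2.1 kcal/mol, and that on the substituted carbon at unsubstituted carbon path, -1.6 kcal/mol, are about the same. As a gap, the barrier in electronic energy above the separated molecules at ωB97M-V/def2-TZVP//B3LYP-D3(BJ)/def2-SVP in the gas phase of the substituted carbon at unsubstituted carbon path and that of the substituted carbon at substituted carbon path lie 0.5 kcal/mol apart, which counts as about the same. On the question of the two paths, the substituted carbon at substituted carbon path and the substituted carbon at unsubstituted carbon path lie too close to name a winner.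

What then tells the two saddle points apart? For the pairing of C7 with C5, C7-C5 at the transition state of the substituted carbon at substituted carbon path, 2.58 Å, is longer than C9-C1, 2.38 Å. For the pairing of C7 with C1, C9-C5 at the transition state of the substituted carbon at unsubstituted carbon path, 2.43 Å, is shorter than C7-C1, 2.49 Å. Which of the two new bonds on this second path has come further in bond order? At the transition state of the substituted carbon at unsubstituted carbon path, C9-C5 and C7-C1 are about equally far along. Where does each saddle point lie along its path? The transition state is early in both paths.

The two ring products are `CN1CC=C(C(F)F)[C@H]1c1ccc([N+](=O)[O-])cc1` and `CN1CC(C(F)F)=C[C@H]1c1ccc([N+](=O)[O-])cc1`. Between these two products, the reaction energy in electronic energy between the separate, relaxed molecules of the two sides at ωB97M-V/def2-TZVP//B3LYP-D3(BJ)/def2-SVP in the gas phase on the substituted carbon at substituted carbon path, -89.5 kcal/mol, and that on the substituted carbon at unsubstituted carbon path, -88.9 kcal/mol, are about the same. A second pair of barrier values completes the account: the barrier in electronic energy above the separated molecules at B3LYP-D3(BJ)/def2-SVP in the gas phase on the substituted carbon at unsubstituted carbon path, -3.2 kcal/mol, is higher than that on the substituted carbon at substituted carbon path, -4.8 kcal/mol.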